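From `CC[C:1](C)=[C:8]=O.C1[CH:9]=[CH:5]1>>CC[C@@:1]1(C)[C:8](=O)[C@@H:9]2C[C@H:5]12`, the bonds to make are C1-C5 and C8-C9; C1-C8 drops to a single bond, and C9-C5 drops to a single bond. The step drawn here, read from left to right, is a [2+2] cycloaddition of a ketene with an alkene to a cyclobutanone. The ketene is a chain of three atoms, C1, C8 and the oxygen, with C8 in the middle and doubly bonded on both sides. C1 carries an ethyl group and a methyl group. The alkene is cyclopropene: C9 and C5 each carry one hydrogen, and a methylene carbon joins the two to close the three-membered ring. In the product, C1 is bonded to four carbons and has no hydrogen. The four-membered ring runs C1, C8, C9, C5, with the ketone at C8, and it shares the C9-C5 bond with the three-membered ring. C1, C9 and C5 are drawn as defined stereocentres. All barriers rest on electronic energies from B3LYP-D3(BJ)/def2-SVP; as its zero a barrier has the separated molecules; no structure was relaxed in a solvent model: each such model acts on the gas-phase geometries as they are. This step has a barrier of 14.3 kcal/mol in the gas phase and one of 11.6 kcal/mol in a conductor-like polarizable continuum model of acetonitrile; the shift with the change of medium is -2.7 kcal/mol. Taking the 72 counted steps of the class together, the same change of medium shifts the barrier by -3.5 kcal/mol in the median, and by -5.8 kcal/mol to -1.8 kcal/mol in eight of ten; this step is one of the counted; it lies within that span. When a further step of the class is taken up, the barrier in the gas phase less 3.5 kcal/mol serves as the estimate of the one in the conductor-like model of acetonitrile, in most cases within 2.3 kcal/mol (so far does the span reach from its median); that margin is on the change of medium alone; with 2.3 kcal/mol of margin on 3.5 kcal/mol, eight cases of ten share the sign of the shift, while its size runs from -5.8 kcal/mol to -1.8 kcal/mol. This step's barrier by the rule is 14.3 kcal/mol less 3.5 kcal/mol, which is 10.8 kcal/mol, and the calculation in the conductor-like model of acetonitrile has 11.6 kcal/mol, a distance of 0.8 kcal/mol, inside the margin; without the 3.5 kcal/mol of the rule the gap is 2.7 kcal/mol.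

How often such an estimate holds was counted on some computed cases of the class; for further cases it may hold less often.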